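`O=[C:8]1[CH2:1][C@H:7](c2ccncc2)[O:2]1>>O=[C:8]=[O:2].c1cc([CH:7]=[CH2:1])ccn1`

`CCC[C@H:7]1[CH2:1][C:8](=O)[O:2]1>>CCC[CH:7]=[CH2:1].O=[C:8]=[O:2]`

Taken from left to right as drawn, each of the two reactions is a loss of carbon dioxide from a beta-lactone ([2+2] cycloreversion to an alkene).

Both members have one molecule on the left-hand side, a beta-lactone with a four-membered ring, and two molecules on the right-hand side, carbon dioxide and an alkene. The labelled atoms are connected alike in the 4-pyridyl member and the propyl member: C7 is bonded to C1 and to O2, and C8, the carbonyl carbon, is bonded to C1 and to O2. In each reaction the C1-C8 bond breaks and the C7-O2 bond breaks, and the right-hand side has no ring between these atoms. C1-C7 rises to a double bond, the carbon-carbon double bond of the alkene. O2-C8 rises to a double bond, one of the two in carbon dioxide. The one group that is changed is the group on C7: a 4-pyridyl group in the 4-pyridyl member, a propyl group in the propyl member. On the left-hand side it sits directly on C7, a ring atom whose bonds change, next to C1 and O2. On the right-hand side it sits on C7 again, at one end of the alkene double bond, and carbon dioxide carries no part of it.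

The reaction energies compared are electronic ones, from the single level B3LYP-D3(BJ)/def2-SVP; in the solvent model no structure is relaxed again: reactants and products stand as optimised in the gas phase; two reaction energies within 1.0 kcal/mol of each other are too close to call; otherwise the more negative one is named as the lower; one definition serves both members: right-hand side less left-hand side, taken between the separate, relaxed molecules of the two sides. In the gas phase, -11.8 kcal/mol is computed as the reaction energy of the 4-pyridyl member, -6.9 kcal/mol as that of the propyl member, so that the 4-pyridyl member lies 4.9 kcal/mol lower. In a conductor-like polarizable continuum model of toluene the reaction energy of the 4-pyridyl member is -10.4 kcal/mol and that of the propyl member -5.0 kcal/mol; the 4-pyridyl member's reaction energy is the lower of the two, by 5.4 kcal/mol. Subtracting the 4-pyridyl member's reaction energy from the propyl member's gives the energy of a formal exchange: the propyl member's reaction forwards, the 4-pyridyl member's backwards. From the gas phase to the conductor-like model of toluene, +1.4 kcal/mol is the shift of the 4-pyridyl member's reaction energy and +1.9 kcal/mol that of the propyl member's; the difference was +4.9 kcal/mol and becomes +5.4 kcal/mol: a change of 0.5 kcal/mol. In this class, where 196 pairs of 106 reactions are counted, the median sizes are 1.4 kcal/mol for the shift of a reaction energy and 0.3 kcal/mol for the change of a difference; in eight pairs out of ten the change stays at 0.5 kcal/mol or less; ranking is possible in the gas phase for 140 pairs: in the conductor-like model of toluene the ranking comes out the same in 133, opposite in none, too close to call in 7; this pair was itself counted for the class. For one more pair from the class, the difference in the gas phase serves as the estimate in the conductor-like model of toluene, to within 0.5 kcal/mol eight times out of ten; of the 140 ranked pairs the ranking survives in 133; a difference changes by 0.3 kcal/mol in the median, a reaction energy on its own shifts by 1.4 kcal/mol: at least twice as much; the 0.5 kcal/mol reflects how the differences scatter, not how accurate the continuum model is. The rule, applied to this pair, misses by 0.5 kcal/mol, within the 0.5 kcal/mol allowed; the 4-pyridyl member stays the lower member, in the gas phase and in the conductor-like model of toluene.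

How often such an estimate holds was counted on some computed cases of the class; for further cases it may hold less often.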